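How far does the barrier of this ring opening depend on which of two calculations I read, and what do I allow for on a next step of its kind?

Start with the groups at the reacting atoms in `O=[C:3]1[CH:8]=[C:7](c2ccccc2)[CH2:9]1>>O=[C:3]=[CH:8][C:7](c1ccccc1)=[CH2:9]`: C3 is the carbonyl carbon and carries the oxygen, C7 carries the phenyl group, C8 carries one hydrogen, and C9 is a methylene carbon with two hydrogens. As drawn, from left to right, this step is an electrocyclic ring opening of a cyclobutenone to a vinylketene. The reactant, `O=[C:3]1[CH:8]=[C:7](c2ccccc2)[CH2:9]1`, has a four-membered ring made of C3, C8, C7 and C9, with its double bond between C7 and C8. C3 and C7 stand opposite each other in that ring, joined on one side through C8 and on the other through C9. The single bond C3-C9 breaks, and the ring is lost. In the open chain `[CH2:9]=[C:7]([CH:8]=[C:3]=O)c1ccccc1`, C3-C8 rises to a double bond, which gives C3 two double bonds, one to oxygen and one to C8. C7-C9 rises to a double bond, which makes C9 a methylene end, and C8-C7 drops to a single bond.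

On geometries from B3LYP-D3(BJ)/def2-SVP throughout: electronic energies in the gas phase, with barriers from the reactant at its lowest located minimum. This step's barrier reads 26.0 kcal/mol at B3LYP/def2-SVP and 25.3 kcal/mol at B3LYP-D3(BJ)/def2-SVP, a move by -0.7 kcal/mol. Eight of ten of the 614 steps of its class computed alike show a move between -1.3 kcal/mol and 0.0 kcal/mol, with a median of -0.5 kcal/mol: this step lies inside that span. A small median move, -0.5 kcal/mol: the allowance is what to mind; take the barrier at B3LYP/def2-SVP of a next step computed alike and add the median of its class; the barrier at B3LYP-D3(BJ)/def2-SVP should lie within 0.8 kcal/mol of that: it held in eight of ten or more of these steps. With nothing added this step's barriers at B3LYP/def2-SVP and at B3LYP-D3(BJ)/def2-SVP lie 0.7 kcal/mol apart; adding the median gives 25.5 kcal/mol and leaves 0.2 kcal/mol: within the allowance. This step is one of the 614 steps counted.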